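Which groups sit on the reacting atoms of `CCC(=O)[N-:2][N+:6](C)=[CH2:3].C[C:4]#[CH:8]>>CCC(=O)[N:2]1[N:6](C)[CH2:3][CH:8]=[C:4]1C`?

As drawn, from left to right, this step is a 1,3-dipolar cycloaddition of an azomethine imine to an alkyne.

One molecule, `CCC(=O)[N-:2][N+:6](C)=[CH2:3]`, is the azomethine imine. N2 bears the negative formal charge and a propanoyl group, bonded through its carbonyl carbon. N6 bears the positive formal charge and a methyl group. C3 is a methylene end, double-bonded to N6.

What sits on the alkyne? The partner, `C[C:4]#[CH:8]`, is propyne. C4 is the alkyne carbon with the methyl group, and C8 is the terminal alkyne carbon with one hydrogen.

Which new bonds join the two molecules? C3-C8 forms between the methylene end and the terminal alkyne carbon. N2-C4 forms between the acylated nitrogen and the methyl-bearing alkyne carbon.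

What becomes of the multiple bonds? C3-N6 drops to a single bond, and C8-C4, triple in propyne, is a double bond in `CCC(=O)[N:2]1[N:6](C)[CH2:3][CH:8]=[C:4]1C`.

What does the product contain? N2, N6, C3, C8 and C4 make a ring of five atoms, and no atom carries a formal charge.

No structure was relaxed in a solvent model: each such model acts on the gas-phase geometries as they are; each barrier stands above the separated molecules; the barriers told here are electronic energies, all at B3LYP-D3(BJ)/def2-SVP. This step's barrier stands at 8.6 kcal/mol in the gas phase and at 9.8 kcal/mol in a conductor-like polarizable continuum model of toluene, and the shift is +1.2 kcal/mol. In the class as counted, 187 steps, the barrier shifts by a median of +1.7 kcal/mol, in eight of ten steps by +1.0 kcal/mol to +3.0 kcal/mol; this step is one of the counted; it lies within that span. As for a further step of this class, the barrier in the conductor-like model of toluene is estimated as the one in the gas phase plus 1.7 kcal/mol; that estimate has a margin of 1.3 kcal/mol, the farthest that the span runs from its median; the margin speaks of the shift alone and leaves open whether the continuum model is right; at 1.3 kcal/mol the margin is over half of the median's 1.7 kcal/mol: the rule says which way the barrier shifts rather than how far. Worked through for this step, 8.6 kcal/mol plus 1.7 kcal/mol equals 10.3 kcal/mol; in the conductor-like model of toluene the calculation finds 9.8 kcal/mol; the gap, 0.5 kcal/mol, lies inside the margin; the barrier in the gas phase, left as it is, lies 1.2 kcal/mol from the value computed in the conductor-like model of toluene.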